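Where on its path does the saddle point of this step lie, `O=[N+]([O-])c1ccc(-[c:3]2[n:8][n:5][n:1](-c3ccccc3)[n:2]2)cc1>>O=[N+]([O-])c1ccc([C:3]#[N+:2][N-:1]c2ccccc2)cc1.[N:8]#[N:5]`, and how does that stand among steps of its own kind?

Two bonds have to break, C3-N8 and N1-N5, and no bond between a new pair of atoms has to be made. Two further bonds stay in place and change: C3-N2 rises to a triple bond, as the product is drawn, and N5-N8 rises to a triple bond in the departing molecule. Let us take the two sides of the arrow one molecule at a time. On the left stands `O=[N+]([O-])c1ccc(-c2nnn(-c3ccccc3)n2)cc1`; on the right stand `O=[N+]([O-])c1ccc(C#[N+][N-]c2ccccc2)cc1` and `N#N`.

The step drawn here, read from left to right, is a loss of dinitrogen from a 2,5-disubstituted tetrazole to a nitrile imine.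

Walk round the ring of the reactant. It has five atoms, C3, N8, N5, N1 and N2 in that order, and N2 closes back onto C3: one carbon and four nitrogens. C3 stands between N8 and N2, and N1 stands between N5 and N2. The pair N8 and N5 leaves as one molecule: C3-N8 is lost on one side of that pair and N1-N5 is lost on the other. The chain of C3, N2 and N1 stays behind.

Now the groups at the reacting atoms. C3 carries a phenyl ring with a nitro group para to C3, and that ring comes through into the product unchanged. N1 carries a plain phenyl ring, and that one comes through unchanged as well. N2, N5 and N8 carry no substituent, and N8 and N5 leave as dinitrogen with nothing attached. The substituents of the ring therefore sit at the two ends of the chain that stays behind. As the product is drawn, N2 bears a positive formal charge and N1 a negative one, with C3 joined to N2 by the triple bond and N1 joined to its phenyl ring. The five-membered ring of the reactant is gone, and the two six-membered carbon rings remain. The left side holds one molecule, and the right side holds two, the nitrile imine and dinitrogen.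

A bond's progress is the share made of its change in Wiberg bond order from end to end of the path; the energies, electronic, in the gas phase, at B3LYP-D3(BJ)/def2-SVP, count from the minimum at the reactant end of the path. This step's barrier is 38.6 kcal/mol and its reaction energy +18.3 kcal/mol. The saddle point in numbers: C3-N8 1.80 Å (bond order 0.50) and N1-N5 2.26 Å (bond order 0.26). On the mean the two breaking bonds have come 71% of their way at the saddle point; the 74 steps of its class computed alike show a median of 68%, eight of ten between 67% and 71%: this step lies at the upper edge of that span, within a point of its end. Of these steps the half with a reaction energy of +20.4 kcal/mol or under has its saddle points at a median of 68%, the other half at 69%: within a point of each other: in this class the two halves do not part; this step is of the less uphill half. Its class beside two others computed alike, in the order of their median reaction energies; each gives that median and the median of how far the bonds have come at the saddle points: a retro-Diels-Alder loss of dinitrogen from the bicyclic adduct of an azine and an alkene, 196 steps: -35.2 kcal/mol, 39%; a 1,3-dipolar cycloaddition of a sulfine (a thiocarbonyl oxide) to an alkene, 299 steps: -30.6 kcal/mol, 37%; this step's class, 74 steps: +20.4 kcal/mol, 68%. Within 3 points of the median of this step's class: there lie eight of ten or more of its steps, and so much a next step of the class has to allow for. At the more reliable ωB97M-V/def2-TZVP the median reaction energy for the 1,3-dipolar cycloaddition of a sulfine to an alkene would be about -27 kcal/mol in place of -30.6 kcal/mol.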